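On the board we have `Fc1ccccc1[C@H:6]1[CH:1]=[CH:4][CH2:5][N:9]=[N:8]1`, and we start with what sits on the reacting atoms. C6 carries a hydrogen and a fluorophenyl group, with the fluorine on the ring carbon next to the point of attachment. C5 is a plain methylene group. N8 is bonded to C6, N9 is bonded to C5, and a double bond joins the two nitrogens. C1 and C4 share the other double bond. It is a six-membered ring. As drawn, from left to right, this step is a retro-Diels-Alder loss of dinitrogen from a 3,6-dihydropyridazine to a diene. The bonds C6-N8 and C5-N9 break. C6-C1 rises to a double bond, C4-C5 rises to a double bond, and C1-C4 drops to a single bond.

What should this cost, and what should it pay? The forecaster reasoned that a weak nitrogen-nitrogen double bond and two carbon-nitrogen single bonds would give way to the very strong triple bond of free dinitrogen. It expected this to release a great deal of energy, and it thought the conjugated diene would add to that. It reasoned that the placing of the aryl group on the diene would trim the energy released slightly. The forecaster argued that the barrier should benefit from the two broken bonds going to nitrogen and from the exceptionally stable leaving fragment. It expected the tightening nitrogen-nitrogen bond and the growing conjugation to compensate the bond breaking early. It expected the aryl group on C6 to lower the barrier a bit by stabilising the developing C6-C1 double bond.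

Now we need energies. What follows is electronic energy at ωB97M-V/def2-TZVP on geometries from B3LYP-D3(BJ)/def2-SVP in the gas phase wherever nothing else is named, with each barrier counted from the reactant at its lowest located minimum. The climb to the saddle point comes out as a barrier of 14.8 kcal/mol in electronic energy above the reactant at its lowest located minimum at ωB97M-V/def2-TZVP//B3LYP-D3(BJ)/def2-SVP in the gas phase. The blind forecast of 27.0 kcal/mol for the barrier in electronic energy above the reactant at its lowest located minimum at ωB97M-V/def2-TZVP//B3LYP-D3(BJ)/def2-SVP in the gas phase was 12.2 kcal/mol too high. For the overall change from the ring to the diene and dinitrogen, we write down a -39.3 kcal/mol reaction energy in electronic energy between the separate, relaxed molecules of the two sides at ωB97M-V/def2-TZVP//B3LYP-D3(BJ)/def2-SVP in the gas phase. The blind forecast of -52.0 kcal/mol for the reaction energy in electronic energy between the separate, relaxed molecules of the two sides at ωB97M-V/def2-TZVP//B3LYP-D3(BJ)/def2-SVP in the gas phase was 12.7 kcal/mol too low.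

Let us walk through the kinds of energy, one at a time. Zero-point energy is the vibrational energy that a molecule retains even in its lowest vibrational state. With that term in place, we have a barrier of 12.9 kcal/mol in electronic energy with zero-point energy above the reactant at its lowest located minimum at ωB97M-V/def2-TZVP//B3LYP-D3(BJ)/def2-SVP in the gas phase. Going from electronic energy to electronic energy with zero-point energy at B3LYP-D3(BJ)/def2-SVP in the gas phase lowers the barrier, counted from the reactant at its lowest located minimum, by 1.9 kcal/mol. The next line on the board is a barrier of 13.0 kcal/mol in enthalpy above the reactant at its lowest located minimum at ωB97M-V/def2-TZVP//B3LYP-D3(BJ)/def2-SVP in the gas phase. Then we come to a barrier of 13.1 kcal/mol in free energy (harmonic, 1 atm) above the reactant at its lowest located minimum at ωB97M-V/def2-TZVP//B3LYP-D3(BJ)/def2-SVP in the gas phase. At the molar standard state, we note a barrier of 13.1 kcal/mol in free energy (harmonic, 1 M) above the reactant at its lowest located minimum at ωB97M-V/def2-TZVP//B3LYP-D3(BJ)/def2-SVP in the gas phase. Treating the low modes separately, we write a barrier of 12.9 kcal/mol in free energy (low modes after Grimme, 1 atm) above the reactant at its lowest located minimum at ωB97M-V/def2-TZVP//B3LYP-D3(BJ)/def2-SVP in the gas phase. With that same treatment at the molar standard state, we arrive at a barrier of 12.9 kcal/mol in free energy (low modes after Grimme, 1 M) above the reactant at its lowest located minimum at ωB97M-V/def2-TZVP//B3LYP-D3(BJ)/def2-SVP in the gas phase.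

From where do we count? The minimum at the reactant end of the path is a starting point of its own, and from there the calculation has a barrier of 13.8 kcal/mol in electronic energy above the minimum at the reactant end of the path at ωB97M-V/def2-TZVP//B3LYP-D3(BJ)/def2-SVP in the gas phase.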